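The forecaster reasoned that a hydroxyl group walking from one end of a three-carbon unit to the other, with no hydrogen moving, should go over in a single bridged act. Let us put the reactant on the board, `[H]/N=[C:9]([OH:5])\[C:2](C)=[CH:6]\C`, and next to it the product, `C[CH:6]([OH:5])[C:2](C)=[C:9]=N`. We read off what the drawing demands. O5 sits on C9, the carbon that also carries the double bond to nitrogen. C9 is joined to C2, which bears a methyl group, and C2 is doubly bonded to C6, which bears the other methyl group. In the product O5 sits on C6. The C9-O5 bond breaks and the C6-O5 bond forms. C2-C6 drops to a single bond, and C9-C2 rises to a double bond, so that C9 ends up with a double bond on either side.

How would somebody with only these two drawings go on? The forecaster pictured the oxygen spanning both termini of the three-carbon unit in a tight four-centre arrangement. It reasoned that both carbon-oxygen contacts would be stretched and partial there, with the contact to C6 expected to be the longer of the two. The forecaster argued that the pi system would have to twist to meet the oxygen and that orbital phase would not help the migration, so the climb should be costly. The forecaster thought the methyl groups would offer no real help, and it thought the nitrogen lone pair could assist the release at C9 only weakly. The forecaster judged that the climb would outweigh the energy change of the step as a whole, so the saddle point should sit at the midpoint of the migration.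

Now we turn to the calculation, and we begin with the geometry. The reacting atoms O5, C9, C2 and C6 form a ring of four atoms at the transition state. The mode that carries the system over the top has a single imaginary frequency of 549i cm-1. For the new bond, the optimised saddle point shows a C6-O5 distance of 1.74 Å at the transition state, to be set beside a C6-O5 distance of 1.42 Å at the product end of the path. On that length, the blind forecast of 2.00 Å for C6-O5 at the transition state is 0.26 Å longer than the calculated value. The bond on its way out comes next: it starts with a C9-O5 distance of 1.35 Å at the reactant end of the path, and at the top of the path we find a C9-O5 distance of 1.56 Å at the transition state. The forecast of 1.92 Å for C9-O5 is 0.36 Å longer than the calculated value.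

Lengths are one gauge of the ring; bond orders are another. A word on terms: by bond order is meant the Wiberg bond order in the IAO basis, by charge the IAO charge, at B3LYP-D3(BJ)/def2-SVP. For the two oxygen contacts we then have a bond order of 0.58 for C6-O5 at the transition state and a bond order of 0.70 for C9-O5. The carbon skeleton shows a bond order of 1.16 for C2-C6 and a bond order of 1.34 for C9-C2. Expressed as progress, C6-O5 stands at 60% of its change in bond order, and C9-O5 stands at 34% of its change in bond order. Over both, on average the two forming and breaking bonds stand at 47% of their change in bond order. As for where the saddle point lies, the blind forecast that the transition state would be central holds: the saddle point is central.

What remains is the height of the climb. Before we write an energy on the board we fix the convention: the level is ωB97M-V/def2-TZVP//B3LYP-D3(BJ)/def2-SVP in the gas phase and the energies are given in electronic energy, unless something else is named; a barrier is counted from the minimum at the reactant end of the path. For the hydroxyl shift from C9 to C6 the calculation finds a barrier of 75.0 kcal/mol in electronic energy above the minimum at the reactant end of the path at ωB97M-V/def2-TZVP//B3LYP-D3(BJ)/def2-SVP in the gas phase. Set against this, the blind forecast of 46.0 kcal/mol for the barrier in electronic energy above the minimum at the reactant end of the path at ωB97M-V/def2-TZVP//B3LYP-D3(BJ)/def2-SVP in the gas phase lies 29.0 kcal/mol under the calculated value.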